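Here is the step, class: `CC(C)[C@@:7]1(C)[CH:8]=[CH:5][O:6]1>>CC(C)/[C:7](C)=[CH:8]/[CH:5]=[O:6]`. Take the groups on the ring atoms. C7 carries a methyl group and an isopropyl group, and it is bonded to O6 and C8. C8 and C5 each carry one hydrogen, and O6 stands between C5 and C7. Count around the reactant and you get a ring of four atoms.

What has to change to reach the open chain on the right? O6-C7 breaks. O6-C5 rises to a double bond, C8-C7 rises to a double bond, and C5-C8 drops to a single bond. As drawn, from left to right, this step is a four-electron ring opening of a 2H-oxete.

So you have some open questions. How long is the breaking bond at the saddle point? How far have the other three bonds moved by then? Does charge shift onto the two atoms that part? And how high is the climb?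

Bond orders are Wiberg bond orders in the IAO basis and charges are IAO charges, at B3LYP-D3(BJ)/def2-SVP. The saddle point itself has a single imaginary frequency of 545i cm-1. Now follow the breaking bond: the optimised structures have O6-C7 at 1.50 Å at the reactant end of the path and O6-C7 at 2.09 Å at the transition state. What does that mean in bond order? O6-C7 stands at 57% of its change in bond order. For the three bonds that change order, you find an O6-C5 bond order of 1.39, a C8-C7 bond order of 1.20 and a C5-C8 bond order of 1.51.

What about the charges? O6 carries -0.39 e on O6 at the reactant end of the path and -0.48 e on O6 at the transition state. C7 carries 0.25 e on C7 at the reactant end of the path and 0.27 e on C7 at the transition state.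

Where does this structure lie between the two ends? This is a central transition state, and along the path the bonds change in one stage.

Now for the energies. Unless something else is named, an energy here is an electronic energy with zero-point energy at ωB97M-V/def2-TZVP on geometries from B3LYP-D3(BJ)/def2-SVP in the gas phase, and a barrier is counted from the minimum at the reactant end of the path. How high is the climb, then? The calculation gives a 25.6 kcal/mol barrier in electronic energy with zero-point energy above the minimum at the reactant end of the path at ωB97M-V/def2-TZVP//B3LYP-D3(BJ)/def2-SVP in the gas phase. And where does the step end? It closes with a reaction energy in electronic energy with zero-point energy between the minima at the two ends of the path at ωB97M-V/def2-TZVP//B3LYP-D3(BJ)/def2-SVP in the gas phase that comes to -21.4 kcal/mol.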